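`N[c:2]1[cH:3][cH:8][n:6]([CH3:7])[cH:10]1`

Question: how high is the barrier for moving H7 from the methyl carbon C7 to the ring carbon C8 in `Cn1ccc(N)c1`, and what does the transition state look like?

The forecaster could see the two drawn structures, the list of bonds that change, the level of theory and the medium; it saw no computed energy, length or bond order. The structures themselves say this. In `N[c:2]1[cH:3][cH:8][n:6]([CH3:7])[cH:10]1` a five-membered ring carries a methyl group on N6 and an amino group on C2. C7 and C8 are both attached to N6. In the product `N[C:2]1=[CH:3][CH2:8][N+:6]([CH2-:7])=[CH:10]1` C8 bears two hydrogens, N6 has a formal positive charge and C7 a formal negative one. The bond C7-H7 breaks and the bond C8-H7 forms.

The forecaster reasoned that the ring would give up its cyclic conjugation and that a charge-separated product should lie high above the reactant. It thought that the amino group would do little to help. The forecaster argued that H7 would have to bridge two atoms attached to the same nitrogen, in a tight four-centre arrangement with poor overlap. The forecaster concluded that both effects should push the barrier to a height at which a thermal reaction would be hopeless. The forecaster inferred that the transition state should be late, since the product was expected to be the high-energy end. It reasoned that C7-H7 would be clearly stretched, and that C8-H7 would be the shorter of the two but still longer than an ordinary bond between carbon and hydrogen.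

Now the calculation, beginning with the convention: barriers are counted from the minimum at the reactant end of the path; unless something else is named they are given in electronic energy, in the gas phase, at ωB97M-V/def2-TZVP//B3LYP-D3(BJ)/def2-SVP. The climb from the reactant minimum comes out as a 95.3 kcal/mol barrier in electronic energy above the minimum at the reactant end of the path at ωB97M-V/def2-TZVP//B3LYP-D3(BJ)/def2-SVP in the gas phase. Against this number, the blind forecast of 80.0 kcal/mol for the barrier in electronic energy above the minimum at the reactant end of the path at ωB97M-V/def2-TZVP//B3LYP-D3(BJ)/def2-SVP in the gas phase was 15.3 kcal/mol too low.

Next the geometry of the four-membered ring made of C7, N6, C8 and H7 at the saddle point. The optimised structure has a C8-H7 distance of 1.34 Å at the transition state. The forecast of 1.32 Å for C8-H7 was 0.02 Å too short, which counts as a hit. The bond that is given up starts from a C7-H7 distance of 1.10 Å at the reactant end of the path, and the saddle point shows a C7-H7 distance of 1.65 Å at the transition state. For this second length, the forecast of 1.48 Å for C7-H7 was 0.17 Å too short.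

What remains is how far the two bonds have come. Here bond orders are Wiberg bond orders in the IAO basis and charges are IAO charges, at B3LYP-D3(BJ)/def2-SVP. By this measure C8-H7 stands at 58% of its change in bond order at the transition state, and C7-H7 stands at 62% of its change in bond order. As to the position of the saddle point on the path, the blind forecast that the transition state would be late does not hold: this is a central transition state.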